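`C[C:9]#[N+:7][C-:6](c1ccco1)[CH:2]=[CH2:4]`

Question: what does exchanging the group on C6 do to the ring closure of these two reactants?

The single change is the group on C6: a methoxy group in one member, a 2-furyl group in the other. The methoxy group binds C6 through oxygen, the 2-furyl group through a ring carbon. The 2-furyl member reacts as drawn: `C[C:9]#[N+:7][C-:6](c1ccco1)[CH:2]=[CH2:4]>>C[C:9]1=[N:7][C:6](c2ccco2)=[CH:2][CH2:4]1`. The methoxy member starts from `C=C[C-]([N+]#CC)OC` and ends as `COC1=CCC(C)=N1`.

Each reactant carries a formal negative charge on C6 and a formal positive charge on N7. In each, N7 is triple-bonded to C9, which carries a methyl group, and C6 carries a vinyl group made up of C2 and C4. Each product holds a five-membered ring. In both members C9-C4 forms, C6-C2 rises to a double bond, N7-C9 drops to a double bond and C2-C4 drops to a single bond. C6 is bonded to C2 and N7, and these two carry C4 and C9, the ends of the new bond. The varied group therefore stands on an atom of the reacting chain, with one atom between it and each end of that bond.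

Three questions are open. How high is the barrier for each group? How long is the new bond at each transition state? Where does each step end?

The barrier comes before the rest. Unless something else is named, an energy here is an electronic energy at ωB97M-V/def2-TZVP on geometries from B3LYP-D3(BJ)/def2-SVP in the gas phase, and a barrier is counted from the reactant at its lowest located minimum. For this pair, going from the methoxy member to the 2-furyl member raises the barrier in electronic energy above the reactant at its lowest located minimum at ωB97M-V/def2-TZVP//B3LYP-D3(BJ)/def2-SVP in the gas phase by 1.2 kcal/mol, from 7.8 kcal/mol to 9.0 kcal/mol.

Now the transition states. By bond order is meant the Wiberg bond order in the IAO basis, at B3LYP-D3(BJ)/def2-SVP. In the calculation, the transition state is early in both members. How far apart do C9 and C4 stand at each saddle point? The methoxy member shows a C9-C4 distance of 2.47 Å at the transition state of the methoxy member, and the 2-furyl member shows a C9-C4 distance of 2.44 Å at the transition state of the 2-furyl member.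

Where does each closure end? For the finished rings, the reaction energy in electronic energy between the separate, relaxed molecules of the two sides at ωB97M-V/def2-TZVP//B3LYP-D3(BJ)/def2-SVP in the gas phase for the 2-furyl member, -52.6 kcal/mol, is higher than that for the methoxy member, -54.4 kcal/mol.

Another pair of barriers completes the answer: the barrier in electronic energy above the reactant at its lowest located minimum at B3LYP-D3(BJ)/def2-SVP in the gas phase for the methoxy member, 10.1 kcal/mol, is lower than that for the 2-furyl member, 11.6 kcal/mol.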